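How far along its path does the saddle point of this step lie, and how does that compare with other steps of its kind?

Let us begin at the reactant end of the path, before any bond has started to change, with the reaction as drawn: `[CH2:5]=[N+:7]=[N-:9].C/[CH:3]=[N:4]/c1ccc(Cl)cc1>>C[C@H:3]1[CH2:5][N:7]=[N:9][N:4]1c1ccc(Cl)cc1`. On the left stand two separate molecules. One of them, `[CH2:5]=[N+:7]=[N-:9]`, is diazomethane, a chain of three heavy atoms: C5 carries two hydrogens and is double-bonded to N7, N7 carries a formal positive charge and is double-bonded to N9, and N9 closes the chain with a formal negative charge. The other, `C/[CH:3]=[N:4]/c1ccc(Cl)cc1`, is an imine: C3 carries a methyl group and one hydrogen and is double-bonded to N4, and N4 carries a phenyl ring with a chlorine atom para to the nitrogen. As drawn, from left to right, this step is a 1,3-dipolar cycloaddition of a diazo compound to an imine.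

Now read across the arrow, atom by atom. Two bonds form, both between the molecules: C5-C3 joins the carbon end of the diazo compound to the carbon of the imine, and N9-N4 joins the nitrogen end of the diazo compound to the nitrogen of the imine. C5-N7 drops to a single bond in the same step, and C3-N4 drops to a single bond as well. N7-N9 is drawn as a double bond on both sides of the arrow. The product, `C[C@H:3]1[CH2:5][N:7]=[N:9][N:4]1c1ccc(Cl)cc1`, has a ring of five atoms, running C3, C5, N7, N9, N4 and back to C3, with no formal charge on any atom.

Next, look at what the reacting atoms bear. C3 keeps its methyl group and its hydrogen, and in the product it is a stereocentre. C5 keeps its two hydrogens. N4 keeps the chlorophenyl group, with the chlorine on the ring carbon para to the one bonded to N4. N7 and N9 carry no substituent on either side of the arrow. Of the five reacting atoms, two, C3 and N4, carry a group other than hydrogen. At the saddle point these five atoms form a ring.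

A bond's progress is the share made of its change in Wiberg bond order from end to end of the path; the energies, electronic, in the gas phase, at B3LYP-D3(BJ)/def2-SVP, count from the complex of the two partners. The step has a barrier of 19.7 kcal/mol and a reaction energy of -20.5 kcal/mol. The saddle point has C5-C3 at 2.01 Å (bond order 0.48) and N9-N4 at 2.39 Å (bond order 0.22). On the mean the two forming bonds have come 34% of their way at the saddle point; the 53 steps of its class computed alike show a median of 37%, eight of ten between 33% and 41%: this step lies at the lower edge of that span, within a point of its end. Up to a reaction energy of -14.6 kcal/mol, their median, these steps make up the more downhill half, with saddle points at a median of 34%; the other half at 40%: in this class the bonds have come less far at the saddle points of the more downhill steps; this step is of the more downhill half. Beside two other classes computed alike, from the most downhill on, each with its median reaction energy and the median of how far the bonds have come at its saddle points: a [2+2] cycloaddition of a ketene with an alkyne to a cyclobutenone, 39 steps: -40.0 kcal/mol, 42%; this step's class, 53 steps: -14.6 kcal/mol, 37%; a ring opening of an aziridine to an azomethine ylide, 51 steps: -1.2 kcal/mol, 58%. In 60 of every 100 steps of this step's class the bond that stands in C5-C3's place is further along at the saddle point than the one in N9-N4's, in 0 the other way round; in 40 the two are level or no call can be made; in this step C5-C3 is the further along. Eight of ten or more of the steps of this step's class keep within 4 points of its median; allow for as much on a next step of the class; less far the more downhill that next step is. At the more reliable ωB97M-V/def2-TZVP the median reaction energy for the ring opening of an aziridine to an azomethine ylide would be about +7 kcal/mol in place of -1.2 kcal/mol, so over half of the steps counted for it are uphill, not downhill.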